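In `Fc1ccccc1-[c:2]1nc[cH:5][n:7][n:4]1.C1CC1[C:3]#[CH:1]>>Fc1ccccc1-[c:2]1nc[cH:5][c:3](C2CC2)[cH:1]1.[N:7]#[N:4]`, the bonds to be made are C2-C1 and C5-C3, and the bonds to be broken are C2-N4 and N7-C5.

As drawn, from left to right, this step is a Diels-Alder reaction of a triazine or pyridazine with an alkyne in which dinitrogen leaves in the same kinetic step. From the saddle point the path followed at this level leads down to the aromatic ring and dinitrogen; at the bicyclic adduct's geometry, far below the saddle point, it crosses a nearly flat shelf, falling only a little, without stopping at a minimum: on this path cycloaddition and loss of dinitrogen are one step.

What is the six-membered ring of the first molecule? `Fc1ccccc1-[c:2]1nc[cH:5][n:7][n:4]1` is a triazine with three ring nitrogens. N4 and N7 are bonded to each other, and the remaining nitrogen, which has no label, is bonded to C2 and to an unlabelled ring carbon.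

What sits at the reacting atoms of that ring? C2 is bonded to both N4 and the unlabelled nitrogen, and it bears a phenyl ring with a fluorine on the carbon next to the point of attachment. C5 is bonded to N7 and to the unlabelled ring carbon, and it bears one hydrogen.

What is the other molecule? `[CH:1]#[C:3]C1CC1` is a terminal alkyne: C1 bears a hydrogen, C3 bears a cyclopropyl group, and C1-C3 is drawn as a triple bond.

Which ring stands on the product side? `Fc1ccccc1-[c:2]1[cH:1][c:3](C2CC2)[cH:5]cn1` is a pyridine whose ring holds C2, C1, C3, C5, the unlabelled carbon and the unlabelled nitrogen. C1-C3 is one of its ring bonds, and C1, with its hydrogen, lies between the two carbons that bear the phenyl ring and the cyclopropyl group.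

Where do the two labelled nitrogens end up? N4-N7 is the bond of `N#N`, drawn as a triple bond.

Barriers are heights above the separated molecules; all barriers rest on electronic energies from B3LYP-D3(BJ)/def2-SVP; the geometries are those optimised in the gas phase, and a solvent model enters by single-point energies on them. For this step a barrier of 19.9 kcal/mol in a conductor-like polarizable continuum model of acetonitrile stands beside one of 21.4 kcal/mol in the SMD (solvation model based on density) continuum model of acetonitrile, a shift of +1.5 kcal/mol with the change of model. Among the steps counted for the class, 208 in all, eight of ten shifts lie from +0.4 kcal/mol to +1.4 kcal/mol, around a median of +0.9 kcal/mol; this step is one of the counted; it lies above that span. Should a further step of the class come up, to get the barrier in the SMD model of acetonitrile, add 0.9 kcal/mol to the one in the conductor-like model of acetonitrile; the margin that goes with the estimate is 0.5 kcal/mol, the farthest that the span runs from its median; the margin takes up the spread of the shift: how near a continuum model comes to a real solvent is another matter; more than half of the median shift is margin here (0.5 kcal/mol of 0.9 kcal/mol): the direction carries to a further step, the size much less so. Worked through for this step, 19.9 kcal/mol plus 0.9 kcal/mol equals 20.8 kcal/mol; in the SMD model of acetonitrile the calculation finds 21.4 kcal/mol, and that leaves 0.6 kcal/mol, outside the margin; had nothing been added, 1.5 kcal/mol would lie between the two.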